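`O=C1CC[N+:2](=[CH2:9])[N-:8]1.Fc1cccc([C:7]#[CH:4])c1>>O=C1CC[N:2]2[CH2:9][C:7](c3cccc(F)c3)=[CH:4][N:8]12`

`O=C1CC[N+:2](=[CH2:9])[N-:8]1.Fc1c(F)c(F)c([C:7]#[CH:4])c(F)c1F>>O=C1CC[N:2]2[CH2:9][C:7](c3c(F)c(F)c(F)c(F)c3F)=[CH:4][N:8]12`

As drawn, from left to right, either reaction is a 1,3-dipolar cycloaddition of an azomethine imine to an alkyne.

The single change between the two structures is the group on C7 of the alkyne. In the 3-fluorophenyl member, C7 bears a phenyl ring with one fluorine atom, meta to the ring carbon bonded to C7. In the pentafluorophenyl member, C7 bears a phenyl ring with fluorine on all five remaining ring carbons. The azomethine imine is the same molecule in both members. Its five-membered ring consists of two nitrogen atoms, two methylene carbons and one carbonyl carbon, and a further methylene group stands outside the ring on the positively charged nitrogen. In labelled terms, N2 carries the formal positive charge and a double bond to C9, while N8 carries the formal negative charge and is bonded to N2 and the carbonyl carbon. Each alkyne is terminal: a triple bond joins C7 to C4, and C4 bears a hydrogen atom. In both members, two bonds form, C9-C7 and N8-C4. C9-N2 drops to a single bond, and C7-C4 is a double bond in the product. The changed group therefore stands directly on an atom that gains a bond. Each product has two five-membered rings sharing a nitrogen-nitrogen bond: the original ring with its carbonyl group, and a new ring containing a carbon-carbon double bond, with the aryl group on one of its alkene carbons.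

Either member's barrier starts from the separated molecules; two barriers that lie 1.0 kcal/mol or less apart count as too close to call; the kind of energy and the medium stay the same throughout: electronic energy, in the gas phase; each structure is the one optimised at B3LYP-D3(BJ)/def2-SVP, whatever the level of its energy. At B3LYP-D3(BJ)/def2-SVP, the 3-fluorophenyl member has a barrier of 6.3 kcal/mol and the pentafluorophenyl member one of 3.2 kcal/mol, a gap of 3.1 kcal/mol with the pentafluorophenyl member as the lower. At ωB97M-V/def2-TZVP one finds a barrier of 10.0 kcal/mol for the 3-fluorophenyl member and of 7.5 kcal/mol for the pentafluorophenyl member; the gap is 2.5 kcal/mol, and the lower barrier is the pentafluorophenyl member's. Set against B3LYP-D3(BJ)/def2-SVP, ωB97M-V/def2-TZVP moves the 3-fluorophenyl member's barrier by +3.7 kcal/mol and the pentafluorophenyl member's by +4.3 kcal/mol; taken as the pentafluorophenyl member's barrier less the 3-fluorophenyl member's, the gap is -3.1 kcal/mol at B3LYP-D3(BJ)/def2-SVP and -2.5 kcal/mol at ωB97M-V/def2-TZVP, a move of 0.6 kcal/mol. Over 150 counted pairs, made of 171 reactions of this class, the sizes of the moves have these medians: 5.2 kcal/mol for a barrier, 0.3 kcal/mol for a gap; for eight of ten gaps the move is 0.8 kcal/mol or less; taken over the 104 pairs whose gap is called at B3LYP-D3(BJ)/def2-SVP: the same order at ωB97M-V/def2-TZVP in 97, the other order in none, too close to call in 7; this pair is among those counted. With a further pair of the class in view, the gap at ωB97M-V/def2-TZVP is usually found within 0.8 kcal/mol of the gap at B3LYP-D3(BJ)/def2-SVP; against a gap's 0.3 kcal/mol, a barrier's own median move is 5.2 kcal/mol: twice as much or more; these numbers leave aside how near either level comes to the truth. With 0.6 kcal/mol, the move of this pair's gap lies within the allowance of 0.8 kcal/mol; the order of the two holds, with the pentafluorophenyl member the lower at B3LYP-D3(BJ)/def2-SVP as at ωB97M-V/def2-TZVP.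

How often such an estimate holds was counted on some computed cases of the class; for further cases it may hold less often.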